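Step to keep for later: `O=[C:6]([CH:8]=[N+:3]=[N-:1])[CH2:9]Cc1cccc(C(F)(F)F)c1>>[N:1]#[N:3].O=[C:6]=[CH:8][CH2:9]Cc1cccc(C(F)(F)F)c1`. Start with what sits at the reacting atoms on the left side. C6 is a carbonyl carbon, double-bonded to oxygen, with C8 and C9 as its two carbon neighbours. C8 carries one hydrogen and the diazo group, attached through N3. N3 has the formal plus charge and the terminal N1 has the formal minus charge. C9 is a methylene carbon, and another methylene links it to a benzene ring, which has a trifluoromethyl group meta to the chain.

As drawn, from left to right, this step is a Wolff rearrangement.

Now the bonds, read straight off the drawing. Two bonds break and one forms. C8-N3 breaks, and N1 and N3 leave as a neutral nitrogen molecule, where N3-N1 is drawn triple; in the substrate it is drawn double. C9-C6 breaks and C9-C8 forms, so the chain that stood on C6 now stands on C8. C6-C8 rises to a double bond.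

What is new on the right is a ketene: C6 bears the oxygen and C8, each by a double bond, and C8 bears its hydrogen and C9. Neither organic product atom carries a formal charge, and the product has no diazo group.

Gas phase, electronic energies, barriers from the reactant at its lowest located minimum; the geometries come from B3LYP-D3(BJ)/def2-SVP. 41.2 kcal/mol at M06-2X/def2-TZVP, 37.0 kcal/mol at ωB97M-V/def2-TZVP: this step's barrier moves by -4.2 kcal/mol between the two. The class's own record, 107 steps computed alike: a median move of -4.0 kcal/mol, eight of ten from -4.3 kcal/mol to -3.7 kcal/mol: this step lies inside that span. For a next step computed alike expect the barrier at ωB97M-V/def2-TZVP within 0.3 kcal/mol of its barrier at M06-2X/def2-TZVP plus the class's median: it held in eight of ten or more of these steps. Taken as it is, this step's barrier at M06-2X/def2-TZVP misses the one at ωB97M-V/def2-TZVP by 4.2 kcal/mol; with the median added the sum reads 37.2 kcal/mol and misses by 0.2 kcal/mol: within the allowance. None of the 107 steps counted is this step.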